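Start with what is drawn. The reactant `C=[C:7]1N[C:1](=O)[CH:3]=[C:9]1O` is a five-membered ring made of C7, the nitrogen, C1, C3 and C9. C7 carries a methylene group outside the ring and is bonded to the nitrogen. C1 is the carbonyl carbon, sitting between the nitrogen and C3. C3 bears a hydrogen and is double-bonded to C9, and C9 carries the hydroxyl group. The products are `O[C:9]#[CH:3]` and `C=[C:7]1N[C:1]1=O`. To get there, C1-C3 breaks and C9-C7 breaks, which cuts the two-carbon unit out of the ring, and C1-C7 forms, which closes what remains into a three-membered ring of C7, nitrogen and C1. In the drawings the C3 to C9 link goes from double to triple. The reacting atoms C1, C3, C9 and C7 make up a ring of four atoms at the transition state.

What would one expect from the drawings alone? The forecaster reasoned that both products are poor ones next to a conjugated reactant, so the step should cost a great deal of energy. From that it inferred that the transition state should look like the products, and that the barrier should sit only a little over the reaction energy. On the sequence, the forecaster pictured C1 moving across as the leading event. It thought that C1-C3 would loosen as C1 bridged toward C7. The forecaster expected C9-C7 to give way only once that bridge was in place, and it concluded that the path would run in two stages through its single transition state.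

Now to the calculation, with two conventions up front. On the energies, energies are given in electronic energy at B3LYP-D3(BJ)/def2-SVP in the gas phase, unless something else is named, and a barrier is counted from the minimum at the reactant end of the path. On the bonding measures, the charges are IAO charges and the bond orders are of Wiberg's kind, in the IAO basis.

Walk the path from the reactant end and keep an eye on the two ring bonds that have to go, with the C1 to C7 distance beside them. The calculation finds that at 25% of the stretch of the path in which the bonds change the electronic energy at B3LYP-D3(BJ)/def2-SVP in the gas phase is 91.2 kcal/mol above the minimum at the reactant end of the path, with C1-C7 at 1.97 Å (bond order 0.10), C1-C3 at 1.51 Å (0.95), C9-C7 at 1.96 Å (0.76).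

Where is the top of the hill? Here the transition state lies at 66% of the stretch of the path in which the bonds change. The climb comes out as a barrier of 153.0 kcal/mol in electronic energy above the minimum at the reactant end of the path at B3LYP-D3(BJ)/def2-SVP in the gas phase. A second functional on the same geometry gives a barrier of 151.0 kcal/mol in electronic energy above the minimum at the reactant end of the path at ωB97M-V/def2-TZVP//B3LYP-D3(BJ)/def2-SVP in the gas phase. For the height, the blind forecast of 62.0 kcal/mol for the barrier in electronic energy above the minimum at the reactant end of the path at B3LYP-D3(BJ)/def2-SVP in the gas phase lies 91.0 kcal/mol under the calculated value. The blind forecast that the transition state would be late holds: judged by how far the bond changes have come, the transition state is late.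

What do the three bonds look like relative to one another at that summit? There, at the transition state, C1-C7 is further along than C1-C3, and at the transition state, C1-C3 is less advanced than C9-C7.

The halfway marks of the individual bonds place each one on the path. In the computed path C9-C7 reaches half of its change at 44% of the stretch of the path in which the bonds change. Next, C1-C7 reaches half of its change at 54% of that stretch. Finally, C1-C3 reaches half of its change at 80% of that stretch. The forecast that C9-C7 would give way only once the C1-C7 bridge was in place does not hold, as C9-C7 reaches its halfway mark first. Turning to the sequence of the two cleavages: the blind forecast that C1-C3 would change before C9-C7 along the path does not hold: along the path C9-C7 changes before C1-C3. Regarding how the path is divided, the forecast that the path would run in two stages does not hold: along the path the bonds change in one stage.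

One more stop, just beyond the summit, where the thing to look at is the link that still ties the two-carbon unit to the carbonyl carbon: at 75% of the stretch of the path in which the bonds change the electronic energy at B3LYP-D3(BJ)/def2-SVP in the gas phase is 149.9 kcal/mol above the minimum at the reactant end of the path, with C1-C7 at 1.50 Å (bond order 0.88), C1-C3 at 1.68 Å (0.60), C9-C7 at 2.62 Å (0.01).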